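`CC(=O)O[C:2](CCC/[CH:8]=[CH:9]/[CH:3]=[CH2:5])=[CH2:1]`

Two bonds have to be made in this step, C5-C1 and C8-C2: `CC(=O)O[C:2](CCC/[CH:8]=[CH:9]/[CH:3]=[CH2:5])=[CH2:1]>>CC(=O)O[C@@:2]12CCC[C@@H:8]1[CH:9]=[CH:3][CH2:5][CH2:1]2`. And what has to be broken? No bond is lost outright in the drawing, but the double bonds have to shift. C1-C2 drops to a single bond, C9-C8 drops to a single bond, C5-C3 drops to a single bond, and C3-C9 rises to a double bond. Read the chain with me. C2 carries the acetate group and its methylene end C1, three methylene groups lead from C2 to C8, and C8, C9, C3 and C5 make up the four-carbon unit with its two double bonds. Closing both new bonds gives a six-membered ring fused to a five-membered ring. C2 keeps its acetate group. The step drawn here, read from left to right, is an intramolecular Diels-Alder reaction.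

The saddle point of this step and the minima on both sides were optimised at B3LYP-D3(BJ)/def2-SVP, and the saddle point is cis. Every other level you meet here is a single-point energy on those same geometries. What are the open questions? How high is the barrier at each level? And how far does each number stand from the one at the geometry's own level?

For the count, energies are given in electronic energy at B3LYP-D3(BJ)/def2-SVP in the gas phase, unless something else is named, and a barrier is counted from the reactant at its lowest located minimum. The geometry's own level gives a barrier in electronic energy above the reactant at its lowest located minimum at B3LYP-D3(BJ)/def2-SVP in the gas phase that comes to 22.1 kcal/mol. Next in line, the calculation arrives at a barrier in electronic energy above the reactant at its lowest located minimum at B3LYP-D3(BJ)/def2-TZVP//B3LYP-D3(BJ)/def2-SVP in the gas phase that comes to 24.4 kcal/mol. A further level brings a barrier in electronic energy above the reactant at its lowest located minimum at M06-2X/def2-TZVP//B3LYP-D3(BJ)/def2-SVP in the gas phase that comes to 25.9 kcal/mol. The remaining one carries a barrier in electronic energy above the reactant at its lowest located minimum at PBE0-D3(BJ)/def2-TZVP//B3LYP-D3(BJ)/def2-SVP in the gas phase that comes to 21.1 kcal/mol.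

What about the two ends of the path, product against reactant? The geometry's own level has a -36.2 kcal/mol reaction energy in electronic energy between the separate, relaxed molecules of the two sides at B3LYP-D3(BJ)/def2-SVP in the gas phase. Then comes a -30.4 kcal/mol reaction energy in electronic energy between the separate, relaxed molecules of the two sides at B3LYP-D3(BJ)/def2-TZVP//B3LYP-D3(BJ)/def2-SVP in the gas phase. Next stands a -37.2 kcal/mol reaction energy in electronic energy between the separate, relaxed molecules of the two sides at M06-2X/def2-TZVP//B3LYP-D3(BJ)/def2-SVP in the gas phase. The remaining level gives a -42.1 kcal/mol reaction energy in electronic energy between the separate, relaxed molecules of the two sides at PBE0-D3(BJ)/def2-TZVP//B3LYP-D3(BJ)/def2-SVP in the gas phase.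

Now back to the barrier, with the levels in the same order. How far does each one stand from the geometry's own number? Set against B3LYP-D3(BJ)/def2-SVP, B3LYP-D3(BJ)/def2-TZVP//B3LYP-D3(BJ)/def2-SVP raises the barrier, counted from the reactant at its lowest located minimum, by 2.3 kcal/mol, both in electronic energy in the gas phase. Take the next one: set against B3LYP-D3(BJ)/def2-SVP, M06-2X/def2-TZVP//B3LYP-D3(BJ)/def2-SVP raises the barrier, counted from the reactant at its lowest located minimum, by 3.9 kcal/mol, both in electronic energy in the gas phase. And for the remaining one, set against B3LYP-D3(BJ)/def2-SVP, PBE0-D3(BJ)/def2-TZVP//B3LYP-D3(BJ)/def2-SVP moves the barrier, counted from the reactant at its lowest located minimum, by 0.9 kcal/mol, which counts as about the same, both in electronic energy in the gas phase.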